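How far along its path does the saddle point lie in this step, `N#C[C:7]1=[C:1](c2ccoc2)[C@@H:4]2O[C@H:6]1[CH:5]=[CH:8]2>>N#C[c:7]1[c:1](-c2ccoc2)[cH:4]o[cH:6]1.[CH:8]#[CH:5]`, and how does that stand among steps of the same class?

Let us start with the bonds, and take them one at a time. Two bonds have to break, C4-C8 and C6-C5, and the drawing shows none that forms. Each of the two joins a bridgehead carbon to a carbon of the same double bond. Now look at the whole starting molecule. It is a bicyclic compound whose two bridgehead carbons, C4 and C6, each bear one hydrogen. Three links run between these two carbons: a single oxygen atom, a two-carbon link through C1 and C7, and a two-carbon link through C5 and C8. Both two-carbon links are drawn with a carbon-carbon double bond. The step drawn here, read from left to right, is a retro-Diels-Alder loss of an alkyne from a 7-oxanorbornadiene to a furan.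

Here is what the breaking of those two bonds does to the drawing. The atoms C5 and C8 leave as acetylene, `[CH:8]#[CH:5]`, and C5-C8 goes from a double bond in the reactant to a triple bond in the product. The other five ring atoms stay joined: the oxygen, C4, C1, C7 and C6 make up a five-membered ring in the reactant, and that same ring is the new furan ring of `N#C[c:7]1[cH:6]o[cH:4][c:1]1-c1ccoc1`. Inside this ring the drawn bonds shift. C4-C1 rises to a double bond, C7-C6 rises to a double bond, and C1-C7 drops to a single bond.

Now for what the reacting atoms carry. C7 bears a cyano group, and it is bonded to the bridgehead C6. C1 bears a furan ring, attached through a ring carbon that is one atom removed from that ring's oxygen, and C1 is bonded to the bridgehead C4. The oxygen bridge is bonded to both C4 and C6. C5 and C8 each bear one hydrogen, and both of those hydrogens leave with the acetylene. The product therefore holds two furan rings joined by a single bond, with the cyano group on the neighbouring ring carbon.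

Counted from the minimum at the reactant end of the path, the energies are electronic, at B3LYP-D3(BJ)/def2-SVP in the gas phase; how far a bond has come is measured by the share made of its change in Wiberg bond order from end to end of the path. The barrier comes to 39.5 kcal/mol, the reaction energy to +15.5 kcal/mol. At the saddle point C4-C8 measures 2.19 Å (bond order 0.37) and C6-C5 measures 2.14 Å (bond order 0.39). There the two breaking bonds have come 61% of their way on the mean; in its class, 224 steps computed alike, the median is 60% and eight of ten lie between 59% and 63%: this step lies inside that span. Up to a reaction energy of +11.2 kcal/mol, their median, these steps make up the less uphill half, with saddle points at a median of 60%; the other half at 61%: within a point of each other: in this class the two halves do not part; this step is of the more uphill half. Over 167 classes computed alike the classes' saddle points lie at a median of 26% in the most downhill third of the classes, by their median reaction energies (-107.9 kcal/mol to -35.0 kcal/mol), of 39% in the middle third and of 51% in the third at the uphill end (-7.8 kcal/mol to +38.4 kcal/mol); this step's class, at +11.2 kcal/mol, stands in the last third; for related steps textbooks know this direction, the more downhill the earlier the saddle point, as the Hammond postulate. A next step of this step's class has 3 points to allow for around the class's median: eight of ten or more of its steps keep within that.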